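`[CuH:1]<-1<-2(<-[CH2:4]=[CH:2]2Cn2nc(c3ccccc3c2=O)Cc2c(Cl)cc(cc2)Cl)<-[P](C)(c2ccccc2[P]1(C)C)C`

Begin with what stays the same on both sides: the chelate on Cu1, held through both its phosphorus atoms, and the fused ring system with its carbonyl and its dichlorobenzyl group, tied to C2 through a methylene. All of that comes through the step untouched. Now look at the whole step.

`[CuH:1]<-1<-2(<-[CH2:4]=[CH:2]2Cn2nc(c3ccccc3c2=O)Cc2c(Cl)cc(cc2)Cl)<-[P](C)(c2ccccc2[P]1(C)C)C>>[Cu:1]<-1([CH2:4][CH2:2]Cn2c(=O)c3ccccc3c(Cc3ccc(cc3Cl)Cl)n2)<-[P](C)(C)c2c(cccc2)[P]1(C)C`

What sits on the metal? The ligands of Cu1 at the start include bis(dimethylphosphino)benzene. Beside that chelate you find H1 on Cu1, and the alkene, held side-on through C2 and C4. Read those two carbons with care: C4 is the end carbon, a methylene, and C2 is the inner carbon, the one that carries the side chain.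

Which atoms move? By the drawing, C2-H1 forms while Cu1-H1 and Cu1-C2 break. Keep your eye on Cu1, C2, H1 and C4, and treat the rest of the drawing as scenery for this step. The step is the shift of a hydride from copper to the inner carbon of a bound alkene.

What does the drawing leave open? The drawing set the direction of addition, the calculation did not choose it, and the direction that puts Cu1 on C2 is not part of this account. Is there another open question? Whether the hydride would take another group of the molecule first was not examined. And the electrons? All three points were computed as singlets.

Now go through the shape, point by point. The neural network potential OrbMol v2 produced both energies and geometries; the potential was trained to reproduce ωB97M-V/def2-TZVPD, and a small network, taught at that level on copper hydride insertions that leave copper on the inner carbon and on like steps at other metals, but on none that leave copper on the end carbon, corrected both geometries and energies.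

Where has H1 got to? At the top of the barrier C2-H1 comes to 1.64 Å. What happens on the copper side? In the starting form Cu1-H1 is 1.59 Å, at the top of the barrier 1.63 Å. Cu1-C2 goes from 2.17 Å in the starting form to 2.09 Å at the top of the barrier. And the alkene carbons? In the starting form C2-C4 is 1.36 Å, at the top of the barrier 1.42 Å.

In the final form, the alkene has become a saturated chain: Cu1 sits on C4 alone, and C2 carries the former H1 as well as its side chain. No bond lengths are given for the end, as too few were checked.

How far up is the barrier, and where does the path end? Values are gas-phase electronic energy, counted from the first minimum. The path crosses a saddle point 10.3 kcal/mol above the start. The barrier belongs to one starting conformer. The end lies 16.7 kcal/mol below the start. The electronic energies include no zero-point energy, and a hydrogen moves in this step. The remaining steps of the cycle were left out.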